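Read the groups off the drawing of the step, `Br[C:4](/[CH:9]=[CH:2]/CCC[CH:3]=[CH2:7])=[CH2:5]>>Br[C:4]1=[CH:9][C@@H:2]2CCC[C@@H:3]2[CH2:7][CH2:5]1`. Bromine sits on C4, right beside the reacting end C5, a methylene end. C9 carries one hydrogen and stands between C4 and C2. C2 and C3 are tied to each other by a chain of three methylene groups, and C7 is a second methylene end, on the far side of C3.

The step drawn here, read from left to right, is an intramolecular Diels-Alder reaction.

C2-C3 and C5-C7 are the two new bonds. C2-C9, C4-C5 and C3-C7 each drop to a single bond, and C9-C4 rises to a double bond. The product as drawn has a six-membered ring fused to a five-membered ring, with bromine on the ring double bond. In the calculation, the ring fusion at the saddle point is cis.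

How high is the climb to that saddle point? Which kind of energy is being quoted, and from which starting point?

Begin with the convention: the setting, unless another is named: electronic energy, ωB97M-V/def2-TZVP//B3LYP-D3(BJ)/def2-SVP, the gas phase, with a barrier measured from the reactant at its lowest located minimum. On that footing the calculation finds a barrier that comes to 26.6 kcal/mol in electronic energy above the reactant at its lowest located minimum at ωB97M-V/def2-TZVP//B3LYP-D3(BJ)/def2-SVP in the gas phase.

Now take the kinds of energy in turn. Zero-point energy is the vibrational energy that a molecule keeps even in its lowest state. With that term included, the step has a barrier that comes to 27.5 kcal/mol in electronic energy with zero-point energy above the reactant at its lowest located minimum at ωB97M-V/def2-TZVP//B3LYP-D3(BJ)/def2-SVP in the gas phase. At B3LYP-D3(BJ)/def2-SVP in the gas phase, electronic energy with zero-point energy in place of electronic energy moves the barrier, counted from the reactant at its lowest located minimum, by 0.9 kcal/mol: the two values count as about the same.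

Enthalpy comes next, and the calculation reports a barrier that comes to 26.1 kcal/mol in enthalpy above the reactant at its lowest located minimum at ωB97M-V/def2-TZVP//B3LYP-D3(BJ)/def2-SVP in the gas phase. At B3LYP-D3(BJ)/def2-SVP in the gas phase, enthalpy in place of electronic energy moves the barrier, counted from the reactant at its lowest located minimum, by 0.5 kcal/mol: the two values count as about the same.

The next kind in line brings a barrier that comes to 30.6 kcal/mol in free energy (harmonic, 1 atm) above the reactant at its lowest located minimum at ωB97M-V/def2-TZVP//B3LYP-D3(BJ)/def2-SVP in the gas phase. At B3LYP-D3(BJ)/def2-SVP in the gas phase, free energy (harmonic, 1 atm) in place of electronic energy raises the barrier, counted from the reactant at its lowest located minimum, by 4.0 kcal/mol. Changing the standard state brings a barrier that comes to 30.6 kcal/mol in free energy (harmonic, 1 M) above the reactant at its lowest located minimum at ωB97M-V/def2-TZVP//B3LYP-D3(BJ)/def2-SVP in the gas phase.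

What of the low modes? Their separate treatment gives a barrier that comes to 29.5 kcal/mol in free energy (low modes after Grimme, 1 atm) above the reactant at its lowest located minimum at ωB97M-V/def2-TZVP//B3LYP-D3(BJ)/def2-SVP in the gas phase. At B3LYP-D3(BJ)/def2-SVP in the gas phase, free energy (low modes after Grimme, 1 atm) in place of electronic energy raises the barrier, counted from the reactant at its lowest located minimum, by 2.9 kcal/mol. With the standard state changed here too, the calculation arrives at a barrier that comes to 29.5 kcal/mol in free energy (low modes after Grimme, 1 M) above the reactant at its lowest located minimum at ωB97M-V/def2-TZVP//B3LYP-D3(BJ)/def2-SVP in the gas phase.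

Where does the count begin? The path has a starting point of its own, the minimum at its reactant end. Counted from there, the calculation shows a barrier that comes to 23.9 kcal/mol in electronic energy above the minimum at the reactant end of the path at ωB97M-V/def2-TZVP//B3LYP-D3(BJ)/def2-SVP in the gas phase.

Now to where the step leads. The step has a reaction energy that comes to -42.0 kcal/mol in electronic energy between the minima at the two ends of the path at ωB97M-V/def2-TZVP//B3LYP-D3(BJ)/def2-SVP in the gas phase. The geometry level gives a reaction energy that comes to -39.3 kcal/mol in electronic energy between the minima at the two ends of the path at B3LYP-D3(BJ)/def2-SVP in the gas phase.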